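`C[N-:1][N+:9]#[C:5]C(F)(F)F.C[C:7]#[C:6]c1ccoc1`

Take the ring of five atoms in which the bonds change: N1, N9, C5, C7 and C6. Read the step from left to right: `C[N-:1][N+:9]#[C:5]C(F)(F)F.C[C:7]#[C:6]c1ccoc1>>C[n:1]1[n:9][c:5](C(F)(F)F)[c:7](C)[c:6]1-c1ccoc1`. As drawn, from left to right, this step is a 1,3-dipolar cycloaddition of a nitrile imine to an alkyne.

What do you have on the left? You have two molecules. In the first, N1 carries a methyl group and a formal negative charge, N9 carries a formal positive charge, and C5 carries a trifluoromethyl group. N1 is singly bonded to N9, and N9 is triply bonded to C5. The second molecule is an alkyne with its triple bond between C7 and C6. You find a methyl group on C7 and a furan ring on C6, attached through a ring carbon that is not bonded to the ring oxygen.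

And on the right? You have one molecule, a pyrazole whose ring is made of the five atoms you started from, and it carries no formal charges. Which bonds are new? Two bonds form. C5-C7 joins the carbon with the trifluoromethyl group to the alkyne carbon with the methyl group, and N1-C6 joins the methylated nitrogen to the alkyne carbon with the furan ring. Which bonds are gone? No bond is drawn as breaking outright, but both triple bonds disappear: C5-N9 and C7-C6 are drawn triple on the left and stand as ring bonds of the pyrazole on the right.

Both reaction energies are differences between the separate, relaxed molecules of the two sides, product side less reactant side; throughout this class two molecules become one; everything here is at B3LYP-D3(BJ)/def2-SVP in the gas phase, the geometries and harmonic frequencies too. This step's reaction energy is -113.3 kcal/mol in electronic energy and -107.9 kcal/mol with zero-point energy: a correction of +5.4 kcal/mol. Every vibration keeps some energy even at absolute zero, its zero-point energy; where two molecules join, part of their translation and rotation turns into new vibrations, which add to the product side's zero-point energy. Over 22,029 computed steps of every class in which two molecules become one (up to 28 non-hydrogen atoms), around a median of +4.5 kcal/mol, four in five of the corrections lie from +3.4 kcal/mol to +5.6 kcal/mol; so a step of no known class is estimated by its electronic reaction energy plus 4.5 kcal/mol, with 1.1 kcal/mol as the margin. That count is mostly of cycloadditions, though, and a whole class of any kind can lie outside its margin. +5.8 kcal/mol is the median correction of 384 counted steps of this one class; four in five of them lie from +5.3 kcal/mol to +7.0 kcal/mol; this step's own correction lies inside that range. To estimate the reaction energy with zero-point energy of a further step of this class, add 5.8 kcal/mol to its electronic reaction energy and allow 1.2 kcal/mol (how far that range reaches from its median); it is the correction's spread that the margin measures: how accurate the reaction energy is at this level is another matter. Here the rule by the count of molecules yields -108.8 kcal/mol and the calculation -107.9 kcal/mol: a gap of 0.9 kcal/mol, inside that rule's margin of 1.1 kcal/mol. The class's rule yields -113.3 kcal/mol plus 5.8 kcal/mol, that is -107.5 kcal/mol, and leaves 0.4 kcal/mol to the computed -107.9 kcal/mol: inside the class's margin of 1.2 kcal/mol; here the class's rule comes nearer.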